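`COCc1cc[c:3]([O:1]/[C:5](C(F)(F)F)=[N:4]/C)cc1`

The ring carbon C3 carries O1, and the ring holds a methoxymethyl group on the carbon opposite C3. O1 leads on to C5, which bears a trifluoromethyl group and a double bond to N4. N4 carries a methyl group. The step as drawn is `COCc1cc[c:3]([O:1]/[C:5](C(F)(F)F)=[N:4]/C)cc1>>COCc1cc[c:3]([N:4](C)[C:5](C(F)(F)F)=[O:1])cc1`. The step drawn here, read from left to right, is a Chapman rearrangement.

What has to change? The ring carbon C3 exchanges O1 for N4: C3-N4 forms and C3-O1 breaks. In the same step O1-C5 rises to a double bond and C5-N4 drops to a single bond.

What should such a shift cost? The forecaster pictured an attack of N4 on C3 across a cyclic arrangement of C3, O1, C5 and N4. It judged that this arrangement would cost energy. The forecaster thought that only one configuration of the imidate would bring N4 near the ring. The forecaster reasoned that the trifluoromethyl group would make N4 a weaker nucleophile but would help the migration on balance. It expected the methoxymethyl group to give the ring almost no stabilization for a negatively charged ipso carbon.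

And where should the step end? The forecaster reasoned that an amide should lie below its imidate isomer, with a stronger carbon-oxygen double bond gained. It assumed that the trifluoromethyl group would leave this ordering in place.

How high is the saddle point, then? Terms come ahead of the number: barriers are counted from the reactant at its lowest located minimum; unless something else is named they are given in electronic energy, in the gas phase, at ωB97M-V/def2-TZVP//B3LYP-D3(BJ)/def2-SVP. The calculation finds a barrier in electronic energy above the reactant at its lowest located minimum at ωB97M-V/def2-TZVP//B3LYP-D3(BJ)/def2-SVP in the gas phase that comes to 43.8 kcal/mol. The blind forecast of 40.0 kcal/mol for the barrier in electronic energy above the reactant at its lowest located minimum at ωB97M-V/def2-TZVP//B3LYP-D3(BJ)/def2-SVP in the gas phase was 3.8 kcal/mol too low.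

What do the vibrations and thermal terms do to this number? The next kind of energy brings a barrier in electronic energy with zero-point energy above the reactant at its lowest located minimum at ωB97M-V/def2-TZVP//B3LYP-D3(BJ)/def2-SVP in the gas phase that comes to 42.0 kcal/mol. Beyond it stands a barrier in enthalpy above the reactant at its lowest located minimum at ωB97M-V/def2-TZVP//B3LYP-D3(BJ)/def2-SVP in the gas phase that comes to 41.9 kcal/mol. The step then shows a barrier in free energy (harmonic, 1 atm) above the reactant at its lowest located minimum at ωB97M-V/def2-TZVP//B3LYP-D3(BJ)/def2-SVP in the gas phase that comes to 42.7 kcal/mol. Treating the vibrations differently gives a barrier in free energy (low modes after Grimme, 1 atm) above the reactant at its lowest located minimum at ωB97M-V/def2-TZVP//B3LYP-D3(BJ)/def2-SVP in the gas phase that comes to 42.3 kcal/mol.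

One choice remains. The standard state of a free energy for a dissolved species is the fixed reference concentration at which that species is counted, in place of a fixed reference pressure. On that footing the step has a barrier in free energy (harmonic, 1 M) above the reactant at its lowest located minimum at ωB97M-V/def2-TZVP//B3LYP-D3(BJ)/def2-SVP in the gas phase that comes to 42.7 kcal/mol. Its counterpart is a barrier in free energy (low modes after Grimme, 1 M) above the reactant at its lowest located minimum at ωB97M-V/def2-TZVP//B3LYP-D3(BJ)/def2-SVP in the gas phase that comes to 42.3 kcal/mol.

Where does the step lead?

The path ends with a -18.3 kcal/mol reaction energy in electronic energy between the minima at the two ends of the path at ωB97M-V/def2-TZVP//B3LYP-D3(BJ)/def2-SVP in the gas phase. The geometry level has a -19.3 kcal/mol reaction energy in electronic energy between the minima at the two ends of the path at B3LYP-D3(BJ)/def2-SVP in the gas phase. The step shows a -21.7 kcal/mol reaction energy in electronic energy between the separate, relaxed molecules of the two sides at ωB97M-V/def2-TZVP//B3LYP-D3(BJ)/def2-SVP in the gas phase. The blind forecast of -16.0 kcal/mol for the reaction energy in electronic energy between the separate, relaxed molecules of the two sides at ωB97M-V/def2-TZVP//B3LYP-D3(BJ)/def2-SVP in the gas phase was 5.7 kcal/mol too high.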